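`COC[C:9](=[O:3])/[CH:2]=[CH:7]\[O:6][Si:1](C)(C)C`

Bond to make, O3-Si1; bond to break, O6-Si1; the reaction as drawn: `COC[C:9](=[O:3])/[CH:2]=[CH:7]\[O:6][Si:1](C)(C)C>>COC/[C:9]([O:3][Si:1](C)(C)C)=[CH:2]/[CH:7]=[O:6]`. As drawn, from left to right, this step is a 1,5-shift of a silyl group between the two oxygens of a silyl enol ether of a 1,3-dicarbonyl compound.

Reactant first. It is an open chain with no ring, and I read it from the carbonyl end. C9 is a ketone carbon: it holds O3 by a double bond, and its other two neighbours are a methoxymethyl group and C2. C2 and C7 are the two carbons of a carbon-carbon double bond, each with one hydrogen. C7 bears O6, and O6 bears Si1, the silicon of a trimethylsilyl group. As drawn, C9 and O6 stand cis across that double bond. The two oxygens are the ends of a five-atom chain: O3, C9, C2, C7, O6. Si1 starts on the O6 end, and O3 has C9 as its one neighbour.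

With Si1 going over to O3, every bond of that chain changes its order. O3-C9 drops to a single bond, C9-C2 rises to a double bond, C2-C7 drops to a single bond, and C7-O6 rises to a double bond.

New in the product: a silyl enol ether at the O3 end and an aldehyde at the O6 end, with C7 still holding its hydrogen. As drawn, the methoxymethyl group and C7 stand trans across the new double bond. The methoxymethyl group stays on C9 unchanged, and the three methyl groups stay on Si1.

Counted from the reactant at its lowest located minimum: electronic energies, gas phase, geometries from B3LYP-D3(BJ)/def2-SVP throughout. 12.5 kcal/mol at M06-2X/def2-TZVP, 11.0 kcal/mol at ωB97M-V/def2-TZVP: this step's barrier moves by -1.5 kcal/mol between the two. The 49 steps of its class computed alike show -1.4 kcal/mol in the median for that change, eight of ten between -1.9 kcal/mol and -0.8 kcal/mol: this step lies inside that span. In eight of ten or more of these steps the class's median, added to the barrier at M06-2X/def2-TZVP, gave the barrier at ωB97M-V/def2-TZVP to within 0.6 kcal/mol: on a next step of the class computed alike allow for that much. Held against this step: the sum, 11.1 kcal/mol, lies 0.1 kcal/mol from the barrier at ωB97M-V/def2-TZVP, 11.0 kcal/mol: inside the allowance.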